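Look first at what sits on the reacting atoms. In `[S-:8][N+:2]#[C:3]c1ccccc1` a phenyl ring hangs on C3, N2 stands next to it with the formal positive charge, and S8 sits at the far end with the formal negative charge. In `[CH2:7]=[CH:6]c1cccc(Cl)c1` the alkene has two different ends: C6 bears the ring with the meta chlorine, and C7 is a bare methylene end. The whole change is drawn as `c1ccc([C:3]#[N+:2][S-:8])cc1.Clc1cccc([CH:6]=[CH2:7])c1>>Clc1cccc([C@@H:6]2[S:8][N:2]=[C:3](c3ccccc3)[CH2:7]2)c1`. Two bonds form, C3-C7 and S8-C6. C7-C6 drops to a single bond, and C3-N2 drops to a double bond. The product `Clc1cccc([C@H]2CC(c3ccccc3)=NS2)c1` is a five-membered ring.

The step drawn here, read from left to right, is a 1,3-dipolar cycloaddition of a nitrile sulfide to an alkene.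

The forecaster judged the dipole to be a high-energy species with weak stabilisation. It expected the linear dipole to bend easily, so the barrier should be low. The forecaster reasoned that two new single bonds would replace one pi bond of the alkene and one of the dipole. It thought carbon-sulfur bonds weaker than carbon-oxygen ones, and it reasoned that the poor stabilisation of the dipole would compensate. The step should run strongly downhill.

How high is the climb, then? For the numbers that follow, the level is ωB97M-V/def2-TZVP//B3LYP-D3(BJ)/def2-SVP in the gas phase, the energies are given in electronic energy and a barrier is counted from the separated molecules, unless something else is named. For this step the calculation finds a barrier that comes to 7.7 kcal/mol above the separated molecules, in electronic energy at ωB97M-V/def2-TZVP//B3LYP-D3(BJ)/def2-SVP in the gas phase. The blind forecast of 9.0 kcal/mol for the barrier in electronic energy above the separated molecules at ωB97M-V/def2-TZVP//B3LYP-D3(BJ)/def2-SVP in the gas phase proved 1.3 kcal/mol too high, which counts as a hit.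

The two partners also form a complex at the reactant end of the path, and that minimum is a second place to start the count. From that minimum the step has a barrier that comes to 18.2 kcal/mol above the complex of the two partners, in electronic energy at ωB97M-V/def2-TZVP//B3LYP-D3(BJ)/def2-SVP in the gas phase. The gap between the two starting points can also be read with the method that made the geometries. Counted from the complex of the two partners the barrier in electronic energy at B3LYP-D3(BJ)/def2-SVP in the gas phase is 13.0 kcal/mol higher than counted from the separated molecules. The depth of the complex is no sharp number here: in a double-zeta basis close partners borrow each other's basis functions, and that lowers both the complex and the transition state by a few kcal/mol against the separated molecules.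

The method can be changed too, with the structures left as they are. Level after level on the same structures (the saddle point and the minima on both sides, from B3LYP-D3(BJ)/def2-SVP), the barrier in electronic energy above the separated molecules in the gas phase reads 2.5 kcal/mol at B3LYP-D3(BJ)/def2-SVP, 9.3 kcal/mol at M06-2X/def2-TZVP, 4.0 kcal/mol at PBE0-D3(BJ)/def2-TZVP, 8.2 kcal/mol at ωB97X-D/6-311+G(d,p) and 7.7 kcal/mol at ωB97M-V/def2-TZVP. The shifts against the geometry's own method come one by one. Set against B3LYP-D3(BJ)/def2-SVP, M06-2X/def2-TZVP//B3LYP-D3(BJ)/def2-SVP raises the barrier, counted from the separated molecules, by 6.8 kcal/mol; both barriers are in electronic energy in the gas phase. Next, set against B3LYP-D3(BJ)/def2-SVP, PBE0-D3(BJ)/def2-TZVP//B3LYP-D3(BJ)/def2-SVP raises the barrier, counted from the separated molecules, by 1.5 kcal/mol; both barriers are in electronic energy in the gas phase. Then, set against B3LYP-D3(BJ)/def2-SVP, ωB97X-D/6-311+G(d,p)//B3LYP-D3(BJ)/def2-SVP raises the barrier, counted from the separated molecules, by 5.7 kcal/mol; both barriers are in electronic energy in the gas phase.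

Where does the step lead? The path ends with a -40.2 kcal/mol reaction energy between the minima at the two ends of the path, in electronic energy at ωB97M-V/def2-TZVP//B3LYP-D3(BJ)/def2-SVP in the gas phase. The same path shows a -29.6 kcal/mol reaction energy between the minima at the two ends of the path, in electronic energy at B3LYP-D3(BJ)/def2-SVP in the gas phase. The two sides have a -50.7 kcal/mol reaction energy between the separate, relaxed molecules of the two sides, in electronic energy at ωB97M-V/def2-TZVP//B3LYP-D3(BJ)/def2-SVP in the gas phase. For the overall energy change, the blind forecast of -50.0 kcal/mol for the reaction energy in electronic energy between the separate, relaxed molecules of the two sides at ωB97M-V/def2-TZVP//B3LYP-D3(BJ)/def2-SVP in the gas phase proved 0.7 kcal/mol too high, which counts as a hit.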